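`COc1ccc([S@:3](=O)[O:6][C:8](C)(C)[C:2]#[CH:5])cc1>>COc1ccc([S@@:3](=O)([CH:5]=[C:2]=[C:8](C)C)=[O:6])cc1`

`COC[S@@:3](=O)[O:6][C:8](C)(C)[C:2]#[CH:5]>>COC[S@:3](=O)([CH:5]=[C:2]=[C:8](C)C)=[O:6]`

Read from left to right, both reactions drawn here are of one class: each is a [2,3] rearrangement of a propargyl sulfinate to an allenyl sulfone.

The single change between the two structures is the group on S3: the 4-methoxyphenyl member has a 4-methoxyphenyl ring there, and the methoxymethyl member has a methoxymethyl group. Everything else in the two starting materials is the same. Each is a sulfinate ester, with S3 carrying one double-bonded oxygen, the varied group and O6. O6 is joined to C8, a carbon bearing two methyl groups and the alkyne carbon C2. C2 is triple-bonded to C5, the alkyne end, which carries a hydrogen.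

In both reactions C5-S3 forms and C8-O6 breaks. C2-C8 rises to a double bond, and so does O6-S3. C5-C2, a triple bond in the starting material, is a double bond in the product. The reacting atoms S3, O6, C8, C2 and C5 form a ring of five atoms at the transition state.

The varied group is bonded directly to S3, an atom that gains a bond, and it takes no part in the bond changes itself. In the 4-methoxyphenyl member, a ring carbon is attached to S3 and the methoxy group stands at the far end of the ring. In the methoxymethyl member, a methylene carbon is attached to S3 and bears the methoxy oxygen.

Each product is an allenyl sulfone: S3 carries two double-bonded oxygens, its original group and C5, and the allene chain C5, C2, C8 ends in the two methyl groups.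

The zero of both barriers is the reactant at its lowest located minimum; gaps of 1.0 kcal/mol or less are left uncalled; each structure is the one optimised at B3LYP-D3(BJ)/def2-SVP, whatever the level of its energy; all barriers here are electronic energies in the gas phase.

For the 4-methoxyphenyl member the barrier at B3LYP-D3(BJ)/def2-SVP is 29.7 kcal/mol, for the methoxymethyl member it is 29.3 kcal/mol; with 0.4 kcal/mol between the two, the barriers are too close to call.

At B3LYP-D3(BJ)/def2-TZVP one finds a barrier of 24.0 kcal/mol for the 4-methoxyphenyl member and of 22.5 kcal/mol for the methoxymethyl member: the two lie 1.5 kcal/mol apart, and the methoxymethyl member has the lower barrier.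

The change from B3LYP-D3(BJ)/def2-SVP to B3LYP-D3(BJ)/def2-TZVP moves the 4-methoxyphenyl member's barrier by -5.7 kcal/mol and the methoxymethyl member's by -6.8 kcal/mol; the gap between the two, counted as the methoxymethyl member's barrier less the 4-methoxyphenyl member's, changes from -0.4 kcal/mol to -1.5 kcal/mol, by 1.1 kcal/mol.

With 39 pairs of 33 reactions of this class counted, the median size of a barrier's move is 6.1 kcal/mol, that of a gap's move 0.4 kcal/mol; 1.0 kcal/mol or less holds for eight of ten gaps; where the gap is called at B3LYP-D3(BJ)/def2-SVP, in 13 pairs, the order holds at B3LYP-D3(BJ)/def2-TZVP in 7, turns in none and is too close to call in 6; this pair is one of those counted.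

Where a further pair of the class comes in, take the gap at B3LYP-D3(BJ)/def2-SVP as the estimate of the gap at B3LYP-D3(BJ)/def2-TZVP, usually to within 1.0 kcal/mol; the barriers themselves move at least twice as far: 6.1 kcal/mol in the median against 0.4 kcal/mol; the 1.0 kcal/mol comes from the spread of the gaps' moves and holds nothing of the error of either level.

Here the gap moves by 1.1 kcal/mol and so lies beyond the 1.0 kcal/mol that eight of ten keep; and an order that cannot be called at B3LYP-D3(BJ)/def2-SVP is called at B3LYP-D3(BJ)/def2-TZVP: the lower barrier is the methoxymethyl member's.

How often such an estimate holds was counted on some computed cases of the class; for further cases it may hold less often.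

With the geometries unchanged, a better level, ωB97M-V/def2-TZVP, gives barriers of 26.4 kcal/mol for the 4-methoxyphenyl member and 30.5 kcal/mol for the methoxymethyl member. By those values the 4-methoxyphenyl member has the lower barrier, the reverse of the order found above.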